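The forecaster could see the structures, the bonds that change, the level and the medium; it could see no number of the calculation. The reaction as drawn is `C[NH:7][CH:4](N(N)C[N:3]=[CH2:5])[NH2:2]>>[H]/[N:2]=[CH:4]/N(N)C[N:3]([CH3:5])[NH:7]C`. On the left, C4 carries three nitrogens: N2, which holds H2; N7, which bears a methyl group; and a third nitrogen, which bears an amino group and a methylene link to N3. N3 and C5 are joined by a double bond at the end of the chain. Two bonds form, C5-H2 and N3-N7, and two break, N2-H2 and N7-C4. C4-N2 gains double-bond character, and C5-N3 drops to a single bond. The reacting atoms C4, N7, N3, C5, H2 and N2 form a ring of six atoms at the transition state.

The forecaster reasoned that joining an amine nitrogen to an imine nitrogen would be electronically awkward because both centres would be electron-rich. It reasoned that moving a hydrogen from nitrogen to carbon in the same cycle would also be geometrically demanding. The forecaster concluded that the barrier would stand well above that of a simple hydrogen shift. The forecaster argued that the bonds lost and the bonds gained would be close to even. It expected a comparatively weak nitrogen-nitrogen bond to be the least rewarding gain in that balance. The forecaster expected the transferring hydrogen to stand roughly midway between N2 and C5. The forecaster pictured the forming N3-N7 bond as lagging behind the forming C5-H2 bond. With a step that close to even and both new bonds partly formed, the transition state should be central.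

Now the calculation. What follows is electronic energy at ωB97M-V/def2-TZVP on geometries from B3LYP-D3(BJ)/def2-SVP in the gas phase wherever nothing else is named, with each barrier counted from the minimum at the reactant end of the path. For this step the climb comes out as a barrier of 85.5 kcal/mol in electronic energy above the minimum at the reactant end of the path at ωB97M-V/def2-TZVP//B3LYP-D3(BJ)/def2-SVP in the gas phase. The blind forecast of 42.0 kcal/mol for the barrier in electronic energy above the minimum at the reactant end of the path at ωB97M-V/def2-TZVP//B3LYP-D3(BJ)/def2-SVP in the gas phase was 43.5 kcal/mol too low.

The geometry of the saddle point comes next. The optimised structure has C5-H2 at 1.58 Å at the transition state, and the path ends with C5-H2 at 1.11 Å at the product end of the path. The blind forecast of 1.45 Å for C5-H2 at the transition state was 0.13 Å too short. The bond that supplies H2 appears as N2-H2 at 1.02 Å at the reactant end of the path and then as N2-H2 at 1.21 Å at the transition state. H2 thus stands nearer to N2 than the forecast of roughly midway had placed it. Between the two nitrogens, the computed structure has N3-N7 at 1.52 Å, and the path closes with N3-N7 at 1.40 Å at the product end of the path. The blind forecast of 1.90 Å for N3-N7 at the transition state was 0.38 Å too long. The bond that N7 leaves appears as N7-C4 at 1.45 Å at the reactant end of the path and then as N7-C4 at 1.67 Å at the transition state.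

Bond orders are Wiberg bond orders in the IAO basis and charges are IAO charges, at B3LYP-D3(BJ)/def2-SVP. The bond order of C5-H2 at the transition state, 0.37, is smaller than that of N3-N7, 0.88. Of the two bonds that break, the bond order of N2-H2 at the transition state, 0.54, is smaller than that of N7-C4, 0.68. The remaining pair stands as C4-N2 with a bond order of 1.26 at the transition state and C5-N3 with a bond order of 1.01. The migrating nitrogen appears as N7 with a charge of -0.41 e at the reactant end of the path and then as N7 with a charge of -0.08 e at the transition state. The carbon that receives the hydrogen appears as C5 with a charge of -0.12 e at the reactant end of the path and then as C5 with a charge of -0.55 e at the transition state.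

How far has each bond come at the saddle point? N3-N7 stands at 87% of its change in bond order, and C5-H2 stands at 39% of its change in bond order. N2-H2 stands at 41% of its change in bond order, and N7-C4 stands at 32% of its change in bond order. On average the four forming and breaking bonds stand at 50% of their change in bond order, and the same structure has a synchronicity of 0.75 at the transition state. The path has a single stage, and along the path C5-H2 lags behind N3-N7. The blind forecast that N3-N7 would lag behind C5-H2 does not hold. The blind forecast that the transition state would be central holds: the saddle point is central.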